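The forecaster saw the structures, the bonds that change, the level and the medium; it saw no number of the calculation. The step as drawn is `CC(C)(C)[C:3]([C:8]1=[C:1]([CH3:2])CCC1)=[O:6]>>CC(C)(C)/[C:3](=[C:8]1\CCC[C:1]1=[CH2:2])[OH:6]`. The step drawn here, read from left to right, is a [1,5] sigmatropic shift of hydrogen from a methyl group, cis to the carbonyl group, to the oxygen of an enone or enal, giving a dienol.

In the reactant `[CH3:2][C:1]1=[C:8]([C:3](=[O:6])C(C)(C)C)CCC1`, a five-membered ring of carbons holds the double bond between C1 and C8. C1 carries a methyl group with carbon C2, and H2 is one of the three hydrogens on C2. C8 carries the carbonyl carbon C3, and C3 bears the oxygen O6 and a tert-butyl group. The chain runs from C2 through C1 and C8 and C3 to O6, and H2 passes from one end of it to the other. H2-C2 breaks and H2-O6 forms. In the drawn product, C2-C1 rises to a double bond and C8-C3 rises to a double bond, while C1-C8 drops to a single bond and C3-O6 drops to a single bond. O6 ends as a hydroxyl group, and C2 ends as a methylene end on C1.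

From the structures alone, how high should the barrier be, and what should the transition state look like? The forecaster mistook the methyl group, which is allylic, for an unactivated one, and reasoned that its carbon-hydrogen bond would have to break with only partial compensation from the forming oxygen-hydrogen bond. It reasoned that the cyclic array of atoms would have to flatten. The forecaster argued that the tert-butyl group would push the carbonyl group out of the plane of the ring double bond, and that aligning the pi system would add to the cost. The forecaster judged that the dienol would lie above the conjugated ketone, so it expected an endothermic step. It concluded that the transition state should lean toward the product side. It expected the carbon-hydrogen bond to be strongly stretched and the oxygen-hydrogen bond to be fairly short by then. The forecaster concluded that the transition state would be late, and it guessed a value for the barrier and for each of the two distances.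

With the structures read, the energies come next: here the level is ωB97M-V/def2-TZVP//B3LYP-D3(BJ)/def2-SVP in the gas phase, energies are told in electronic energy and a barrier is measured from the minimum at the reactant end of the path, save where something else is named. The step as a whole comes with a reaction energy of 14.5 kcal/mol between the minima at the two ends of the path, in electronic energy at ωB97M-V/def2-TZVP//B3LYP-D3(BJ)/def2-SVP in the gas phase. The climb to the saddle point comes out as a barrier that comes to 32.6 kcal/mol above the minimum at the reactant end of the path, in electronic energy at ωB97M-V/def2-TZVP//B3LYP-D3(BJ)/def2-SVP in the gas phase. The blind forecast of 34.0 kcal/mol for the barrier in electronic energy above the minimum at the reactant end of the path at ωB97M-V/def2-TZVP//B3LYP-D3(BJ)/def2-SVP in the gas phase lies 1.4 kcal/mol over the calculated value and counts as a hit.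

How do the two bonds to the moving hydrogen look? The bond that breaks starts from an H2-C2 distance of 1.10 Å at the reactant end of the path. The optimised saddle point has an H2-C2 distance of 1.40 Å at the transition state. The forecast of 1.38 Å for H2-C2 is 0.02 Å shorter than the calculated value and counts as a hit. On the oxygen side, the same structure has an H2-O6 distance of 1.23 Å. The forecast of 1.22 Å for H2-O6 is 0.01 Å shorter than the calculated value and counts as a hit. The dienol then carries an H2-O6 distance of 0.97 Å at the product end of the path.

For the electronic picture, by bond order is meant the Wiberg bond order in the IAO basis, by charge the IAO charge, at B3LYP-D3(BJ)/def2-SVP. The charges begin with H2 with a charge of 0.15 e at the reactant end of the path and H2 with a charge of 0.27 e at the transition state. On the carbon that H2 leaves, the same two points show C2 with a charge of -0.39 e at the reactant end of the path and C2 with a charge of -0.47 e at the transition state. The receiving oxygen has O6 with a charge of -0.42 e at the reactant end of the path and O6 with a charge of -0.44 e at the transition state.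

The saddle point itself carries an H2-C2 bond order of 0.42 and an H2-O6 bond order of 0.43. Along the carbon chain it shows a C2-C1 bond order of 1.37 and a C1-C8 bond order of 1.36. Toward the oxygen stand a C8-C3 bond order of 1.35 and a C3-O6 bond order of 1.40. How far have the two bonds to H2 come? H2-C2 has covered 57% of the way to its product bond order, and H2-O6 has covered 53% of the way to its product bond order. On average the two forming and breaking bonds stand at 55% of their change in bond order. At the transition state, H2-C2 and H2-O6 are about equally far along. The path has a single stage. On the place of the saddle point along the path, the blind forecast that the transition state would be late does not hold: the transition state is central.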